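I write the step down before anything else: `N#C[C:7]1=[CH:4][C@@H:10]2[CH:11]=[CH:6][C@@:1]1(Cl)[CH2:5][CH2:3]2>>N#C[c:7]1[c:1](Cl)[cH:6][cH:11][cH:10][cH:4]1.[CH2:3]=[CH2:5]`. C1 is a bridgehead and carries the chlorine. C7 is bonded to C1, carries the cyano group and has its double bond to C4. C10 is the other bridgehead and carries a hydrogen. The reactant has a six-membered carbon ring with two double bonds, and a bridge of two methylene groups spans that ring. Those methylene carbons are C3 and C5. C5 hangs on the chlorine-bearing bridgehead, C3 on the other one. Two bonds break, C1-C5 and C10-C3. C3-C5 rises to a double bond, and the bridge leaves as `C=C`. What stays behind is `N#Cc1ccccc1Cl`, with the chlorine and the cyano group on neighbouring ring carbons. As drawn, from left to right, this step is a retro-Diels-Alder loss of an alkene from a bicyclooctadiene to an arene.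

How high is the saddle point between these ends? How far does that number move from one kind of energy to the next? How far does it move at other levels? Where does the step end?

I fix my convention now: unless something else is named, barriers are counted from the reactant at its lowest located minimum and given in electronic energy, in the gas phase, at ωB97M-V/def2-TZVP//B3LYP-D3(BJ)/def2-SVP. The calculation finds a 36.2 kcal/mol barrier in electronic energy above the reactant at its lowest located minimum at ωB97M-V/def2-TZVP//B3LYP-D3(BJ)/def2-SVP in the gas phase.

Now I go through the kinds of energy, one at a time. Zero-point energy comes first, and I get a 33.5 kcal/mol barrier in electronic energy with zero-point energy above the reactant at its lowest located minimum at ωB97M-V/def2-TZVP//B3LYP-D3(BJ)/def2-SVP in the gas phase. Enthalpy is next, with a 33.9 kcal/mol barrier in enthalpy above the reactant at its lowest located minimum at ωB97M-V/def2-TZVP//B3LYP-D3(BJ)/def2-SVP in the gas phase. For free energy I write down a 33.2 kcal/mol barrier in free energy (harmonic, 1 atm) above the reactant at its lowest located minimum at ωB97M-V/def2-TZVP//B3LYP-D3(BJ)/def2-SVP in the gas phase.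

The soft vibrations come next. The treatment of low modes after Grimme places each vibration's entropy between that of a harmonic oscillator and that of a free rotor, the softer the vibration the closer to the rotor, and it keeps zero-point energy and enthalpy harmonic. With that treatment I have a 33.2 kcal/mol barrier in free energy (low modes after Grimme, 1 atm) above the reactant at its lowest located minimum at ωB97M-V/def2-TZVP//B3LYP-D3(BJ)/def2-SVP in the gas phase.

The standard state is the last thing to change. The harmonic treatment gives a 33.2 kcal/mol barrier in free energy (harmonic, 1 M) above the reactant at its lowest located minimum at ωB97M-V/def2-TZVP//B3LYP-D3(BJ)/def2-SVP in the gas phase. The low-mode treatment gives a 33.2 kcal/mol barrier in free energy (low modes after Grimme, 1 M) above the reactant at its lowest located minimum at ωB97M-V/def2-TZVP//B3LYP-D3(BJ)/def2-SVP in the gas phase.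

Now I keep the geometries and change the level. Side by side, the barrier in electronic energy above the reactant at its lowest located minimum in the gas phase, always with the saddle point and the minima on both sides as optimised at B3LYP-D3(BJ)/def2-SVP, comes to 29.3 kcal/mol at B3LYP-D3(BJ)/def2-SVP, 27.0 kcal/mol at B3LYP-D3(BJ)/def2-TZVP, 33.7 kcal/mol at M06-2X/6-311+G(d,p), 33.3 kcal/mol at PBE0-D3(BJ)/def2-TZVP and 36.2 kcal/mol at ωB97M-V/def2-TZVP. I take the shifts one at a time. With B3LYP-D3(BJ)/def2-SVP as the reference, B3LYP-D3(BJ)/def2-TZVP//B3LYP-D3(BJ)/def2-SVP gives a barrier, counted from the reactant at its lowest located minimum, that is 2.3 kcal/mol lower, in electronic energy in the gas phase. Next, with B3LYP-D3(BJ)/def2-SVP as the reference, PBE0-D3(BJ)/def2-TZVP//B3LYP-D3(BJ)/def2-SVP gives a barrier, counted from the reactant at its lowest located minimum, that is 4.0 kcal/mol higher, in electronic energy in the gas phase. And with B3LYP-D3(BJ)/def2-SVP as the reference, M06-2X/6-311+G(d,p)//B3LYP-D3(BJ)/def2-SVP gives a barrier, counted from the reactant at its lowest located minimum, that is 4.4 kcal/mol higher, in electronic energy in the gas phase.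

That leaves the end of the step. The step has a reaction energy of -4.5 kcal/mol in electronic energy between the minima at the two ends of the path at B3LYP-D3(BJ)/def2-SVP in the gas phase. It also has a reaction energy of 0.5 kcal/mol in electronic energy between the minima at the two ends of the path at ωB97M-V/def2-TZVP//B3LYP-D3(BJ)/def2-SVP in the gas phase.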